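`CC(C)(c1c(F)c(F)c(F)c(F)c1F)[S@@H+:7][SiH2-:2]`

Let us read the board atom by atom. The sulfur S7 carries a positive formal charge and three substituents: the hydrogen H7, the silicon Si2 and a tertiary carbon. That carbon bears two methyl groups and a phenyl ring with a fluorine on each of its five free positions. The silicon Si2 carries a negative formal charge and two hydrogens of its own. Here is the step as we draw it: `CC(C)(c1c(F)c(F)c(F)c(F)c1F)[S@@H+:7][SiH2-:2]>>CC(C)(c1c(F)c(F)c(F)c(F)c1F)[S:7][SiH3:2]`.

On the left, H7 is bonded to S7; on the right, it is bonded to Si2. So the S7-H7 bond breaks and the Si2-H7 bond forms, and neither S7 nor Si2 carries a formal charge in the product. As drawn, from left to right, this step is a shift of a hydrogen from sulfur to silicon in the Lewis adduct of a silylene with a single thiol molecule, the second half of the insertion into the S-H bond, computed in the gas phase.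

The saddle point and the minima on both sides are optimised at B3LYP-D3(BJ)/def2-SVP in the gas phase, and every other level we write up is a single point on those geometries. So we have some open questions. How high is the barrier at the geometry's own level? What does each other level make of this same saddle point? And what energy lies between the two ends of the step? One convention for the board: unless something else is named, barriers are counted from the reactant at its lowest located minimum and given in electronic energy, in the gas phase, at B3LYP-D3(BJ)/def2-SVP.

We take the shifts now, one level at a time, and we begin with a level on the basis set 6-31G(d). With B3LYP-D3(BJ)/def2-SVP as the reference, B3LYP/6-31G(d)//B3LYP-D3(BJ)/def2-SVP gives a barrier, counted from the reactant at its lowest located minimum, that is 1.4 kcal/mol higher, in electronic energy in the gas phase (this shift includes the effect of dropping the dispersion correction). Now we keep that basis set and change the functional. With B3LYP-D3(BJ)/def2-SVP as the reference, M06-2X/6-31G(d)//B3LYP-D3(BJ)/def2-SVP gives a barrier, counted from the reactant at its lowest located minimum, that is 2.9 kcal/mol higher, in electronic energy in the gas phase. Next we keep that functional and change the basis set. With B3LYP-D3(BJ)/def2-SVP as the reference, M06-2X/def2-TZVP//B3LYP-D3(BJ)/def2-SVP gives a barrier, counted from the reactant at its lowest located minimum, that is 1.9 kcal/mol higher, in electronic energy in the gas phase. Two levels remain, and both use the basis set of the geometry's own level. Here is the first of the pair: with B3LYP-D3(BJ)/def2-SVP as the reference, PBE0-D3(BJ)/def2-SVP//B3LYP-D3(BJ)/def2-SVP moves the barrier, counted from the reactant at its lowest located minimum, by no more than 0.5 kcal/mol, in electronic energy in the gas phase: the two values count as about the same. The second completes the line of shifts: with B3LYP-D3(BJ)/def2-SVP as the reference, ωB97X-D/def2-SVP//B3LYP-D3(BJ)/def2-SVP gives a barrier, counted from the reactant at its lowest located minimum, that is 1.2 kcal/mol higher, in electronic energy in the gas phase.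

Now the barriers themselves, in the same order, with the geometry's own level at the head of the line. Keeping the structures of the saddle point and of the minima on both sides as B3LYP-D3(BJ)/def2-SVP gave them, the barrier in electronic energy above the reactant at its lowest located minimum in the gas phase is 18.4 kcal/mol at B3LYP-D3(BJ)/def2-SVP, 19.8 kcal/mol at B3LYP/6-31G(d), 21.3 kcal/mol at M06-2X/6-31G(d), 20.3 kcal/mol at M06-2X/def2-TZVP, 17.9 kcal/mol at PBE0-D3(BJ)/def2-SVP and 19.6 kcal/mol at ωB97X-D/def2-SVP.

Now the energy between the two ends of the step, with the neutral product on the right of the board, and again in the same order of levels. The calculation opens this line with a reaction energy of -41.3 kcal/mol in electronic energy between the reactant and the product, each at its lowest located minimum at B3LYP-D3(BJ)/def2-SVP in the gas phase. Beside it we write a reaction energy of -43.0 kcal/mol in electronic energy between the reactant and the product, each at its lowest located minimum at B3LYP/6-31G(d)//B3LYP-D3(BJ)/def2-SVP in the gas phase. The next entry is a reaction energy of -44.9 kcal/mol in electronic energy between the reactant and the product, each at its lowest located minimum at M06-2X/6-31G(d)//B3LYP-D3(BJ)/def2-SVP in the gas phase. Then we add a reaction energy of -44.3 kcal/mol in electronic energy between the reactant and the product, each at its lowest located minimum at M06-2X/def2-TZVP//B3LYP-D3(BJ)/def2-SVP in the gas phase. The entry that comes next is a reaction energy of -42.3 kcal/mol in electronic energy between the reactant and the product, each at its lowest located minimum at PBE0-D3(BJ)/def2-SVP//B3LYP-D3(BJ)/def2-SVP in the gas phase. The line closes with a reaction energy of -44.5 kcal/mol in electronic energy between the reactant and the product, each at its lowest located minimum at ωB97X-D/def2-SVP//B3LYP-D3(BJ)/def2-SVP in the gas phase.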